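What sits at the reacting atoms as drawn? The step is `c1ccc(CC[C:1]#[CH:2])cc1.Cl[B:4](Cl)[Cl:3]>>Cl[B:4](Cl)/[CH:2]=[C:1](/CCc1ccccc1)[Cl:3]`. At C2, the end of the alkyne, there is a hydrogen; at C1 there is a chain of two methylene groups that leads to a phenyl ring. B4 carries three chlorine atoms, and Cl3 is one of them.

As drawn, from left to right, this step is a haloboration of an alkyne, boron and the halogen adding to one side over four centres.

Which molecules stand on each side? On the left are two separate neutral molecules: the terminal alkyne `C#CCCc1ccccc1` and boron trichloride `ClB(Cl)Cl`. On the right is one neutral molecule, the alkenyl dichloroborane `ClB(Cl)/C=C(\Cl)CCc1ccccc1`.

Which bonds are new and which are gone? Two bonds form. C2-B4 puts the boron atom on the carbon with the hydrogen, and C1-Cl3 puts the chlorine atom on the carbon with the chain. One bond breaks: B4-Cl3 is lost, and Cl3 has moved from boron to carbon.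

What becomes of the bond between the two reacting carbons? C2-C1 is a triple bond on the left and a double bond on the right.

The geometries, the harmonic frequencies and the energies all come from one level, B3LYP-D3(BJ)/def2-SVP in the gas phase; the two reaction energies told here are taken between the separate, relaxed molecules of the two sides, as the product side's energy less the reactant side's; throughout this class two molecules become one; each species counts as an ideal gas at 1 atm, 298.15 K. The electronic reaction energy of this step, -25.5 kcal/mol, becomes -11.7 kcal/mol in free energy: the correction amounts to +13.8 kcal/mol. +11.3 kcal/mol is the entropy term by itself: two freely moving molecules have become one, which trades translation and rotation for vibration; zero-point energy and thermal enthalpy make up the other +2.5 kcal/mol of the correction. For the 22,021 computed steps of whatever class in which two molecules become one, the largest with 28 non-hydrogen atoms, the corrections have their median at +18.1 kcal/mol; +16.1 kcal/mol to +19.7 kcal/mol holds four in five; so a step of no known class is estimated by its electronic reaction energy plus 18.1 kcal/mol, with 2.0 kcal/mol as the margin. That margin comes from the classes counted, most of them cycloadditions, and does not hold for every class: many steps that join two molecules add only about 15 kcal/mol. For the 62 steps counted in this class alone the correction has a median of +13.7 kcal/mol and spans +12.6 kcal/mol to +14.6 kcal/mol in four cases of five; this step lies inside that range. With the class known, add 13.7 kcal/mol to a further step's electronic reaction energy to get the one in free energy, with a margin of 1.1 kcal/mol, that range's farthest reach from its median; both margins are on the correction between the two kinds of energy, neither on the level's own error. For this step the coarser estimate is -7.4 kcal/mol, the computed value -11.7 kcal/mol: 4.3 kcal/mol away, outside the coarser rule's margin of 2.0 kcal/mol. The class's rule on this step: -25.5 kcal/mol plus 13.7 kcal/mol gives -11.8 kcal/mol, 0.1 kcal/mol from the computed -11.7 kcal/mol, inside the class's margin of 1.1 kcal/mol; the nearer estimate is the class's.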